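Start with what is drawn. One partner, `C=C[C:2]#[N+:4][O-:8]`, is a linear chain: a vinyl group sits on C2, C2 is triply bonded to N4, and N4 carries the formal positive charge next to the negatively charged O8. The other partner, `C[C:6]1=[CH:1]CCC1=O`, is a five-membered ring ketone. Its ring double bond runs between C6 and C1; C6 bears a methyl group and stands next to the carbonyl carbon, while C1 carries a hydrogen and is joined to a methylene group of the ring.

In the product `C=C[C:2]1=[N:4][O:8][C@H:1]2CCC(=O)[C@@:6]12C` two new bonds appear. C2-C6 forms and O8-C1 forms. C2-N4 drops to a double bond and C6-C1 drops to a single bond. The result is a second five-membered ring fused onto the ketone ring, with the methyl group on the ring-fusion carbon C6 and the vinyl group still on C2. At the saddle point the reacting atoms form a ring of five atoms. The saddle point and the minima on both sides were optimised at B3LYP-D3(BJ)/def2-SVP in the gas phase; every other level is a single point on those structures.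

A barrier quoted for a step like this always belongs to some level. How far does the number for this step differ once the level is changed? Which way does each change go? And what does the reaction energy do?

A convention comes before any energy: unless something else is named, an energy here is an electronic energy at B3LYP-D3(BJ)/def2-SVP in the gas phase, and a barrier is counted from the separated molecules.

The shifts come before the barriers themselves. With the same functional name and the other basis set, going from B3LYP-D3(BJ)/def2-SVP to B3LYP-D3(BJ)/def2-TZVP//B3LYP-D3(BJ)/def2-SVP, in electronic energy in the gas phase, raises the barrier, counted from the separated molecules, by 3.7 kcal/mol. Next in line, going from B3LYP-D3(BJ)/def2-SVP to PBE0-D3(BJ)/def2-SVP//B3LYP-D3(BJ)/def2-SVP, in electronic energy in the gas phase, moves the barrier, counted from the separated molecules, by 0.2 kcal/mol, which counts as about the same. For the remaining level, going from B3LYP-D3(BJ)/def2-SVP to ωB97X-D/def2-TZVP//B3LYP-D3(BJ)/def2-SVP, in electronic energy in the gas phase, raises the barrier, counted from the separated molecules, by 7.7 kcal/mol.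

Now the heights of the barrier for this cycloaddition: keeping the structures of the saddle point and of the minima on both sides as B3LYP-D3(BJ)/def2-SVP gave them, the barrier in electronic energy above the separated molecules in the gas phase is 7.8 kcal/mol at B3LYP-D3(BJ)/def2-SVP, 11.5 kcal/mol at B3LYP-D3(BJ)/def2-TZVP, 8.0 kcal/mol at PBE0-D3(BJ)/def2-SVP and 15.5 kcal/mol at ωB97X-D/def2-TZVP.

The reaction energies deserve a paragraph of their own, in the same order of levels. For ring formation the geometry's own level yields a reaction energy of -38.7 kcal/mol in electronic energy between the separate, relaxed molecules of the two sides at B3LYP-D3(BJ)/def2-SVP in the gas phase. The calculation then finds a reaction energy of -33.3 kcal/mol in electronic energy between the separate, relaxed molecules of the two sides at B3LYP-D3(BJ)/def2-TZVP//B3LYP-D3(BJ)/def2-SVP in the gas phase. After that comes a reaction energy of -44.6 kcal/mol in electronic energy between the separate, relaxed molecules of the two sides at PBE0-D3(BJ)/def2-SVP//B3LYP-D3(BJ)/def2-SVP in the gas phase. The series closes with a reaction energy of -40.0 kcal/mol in electronic energy between the separate, relaxed molecules of the two sides at ωB97X-D/def2-TZVP//B3LYP-D3(BJ)/def2-SVP in the gas phase.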